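Notes to self on the loss of dihydrogen from `OC(O)C1CN1`. What the forecaster could see: the drawn structures, the list of bonds that change, and what was asked. What it could not see: any number of the calculation.

The structures, read as drawn. In the reactant `O[CH:1](C1CN1)[OH:6]`, C1 carries two hydroxyl groups, the aziridine ring and the hydrogen H1. One of the hydroxyl oxygens is O6, and it carries H6. The products are the acid `[O:6]=[C:1](O)C1CN1` and dihydrogen `[H][H]`. Between the two pictures C1-H1 breaks, O6-H6 breaks and H6-H1 forms. C1-O6 rises to a double bond. The four reacting atoms make a four-membered ring at the saddle point.

Now the forecast. The forecaster reasoned that two strong single bonds are given up for one single bond and one pi bond inside a small ring, so that a costly distortion should be needed and the barrier should come out very high. It reasoned that the second hydroxyl group on C1 would make H1 more hydridic, and that the same group would stabilise the acid product. The aziridine ring was thought to act as an ordinary alkyl-type group that would give only slight help. The forecaster expected the barrier to sit below that of a simple primary alcohol losing dihydrogen. On the geometry, the forecaster pictured a saddle point with product-like bonding. C1-H1 should be considerably stretched there, and H6-H1 should be only a little above its final length. The forecaster concluded that the transition state would be late.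

The RGD1 data set reports no path followed from this saddle point at a DFT level; it assigned the saddle point to this reaction with a trained classifier. The saddle point and the energies are the set's: electronic energies at B3LYP-D3/TZVP in the gas phase, each side as the set optimised it, each molecule on its own. Ours, at B3LYP-D3(BJ)/def2-SVP on the set's geometries, are the bond orders (Wiberg, IAO basis) and the IAO charges.

Geometry of the four-membered ring next: the calculation gives 1.03 Å for H6-H1 and 1.53 Å for C1-H1 and 1.31 Å for O6-H6 at the transition state. For the bond orders it gives an H6-H1 bond order of 0.30 and a C1-H1 bond order of 0.36, and for the bond that becomes the carbonyl it gives a C1-O6 bond order of 1.17. On the shares of change: H6-H1 has made 30% of its change in bond order, and C1-H1 has made 61% of its change in bond order. For the bond from oxygen to hydrogen, O6-H6 has made 65% of its change in bond order. Over all three, on average the three forming and breaking bonds stand at 52% of their change in bond order. The charges on the two leaving hydrogens come out as -0.14 e on H1 and 0.31 e on H6.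

Energies. The calculation gives a 77.2 kcal/mol barrier above the reactant. It also gives a reaction energy that comes to 7.8 kcal/mol. For the way back there is a reverse barrier above the separate products that comes to 69.5 kcal/mol.

Verdicts, item by item. On the height: the blind forecast of 78.0 kcal/mol for the barrier was 0.8 kcal/mol too high, which counts as a hit. On the new bond between the hydrogens: the blind forecast of 0.95 Å for H6-H1 at the transition state was 0.08 Å too short, which counts as a hit. On the breaking bond at carbon: the forecast of 1.50 Å for C1-H1 was 0.03 Å too short, which counts as a hit. On the position of the saddle point: the blind forecast that the transition state would be late does not hold: the transition state is central.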